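Exam question: for the step `CC(=O)/[CH:6]=[N+:4](/C)[O-:7].CC(C)O[CH:3]=[CH2:1]>>CC(=O)[C@H:6]1[N:4](C)[O:7][CH2:1][C@H:3]1OC(C)C`, what number deserves the name "the barrier", and what does that number depend on?

Two bonds have to be made, C6-C3 and O7-C1. Nothing is cut outright in the drawing: C6-N4 drops to a single bond, and C3-C1 drops to a single bond. C6, N4, O7, C1 and C3 then make up a ring of five atoms, with the isopropoxy group on C3 and the carbonyl group on C6. The formal charges on N4 and O7 are gone in the product. The step drawn here, read from left to right, is a 1,3-dipolar cycloaddition of a nitrone to an alkene. The saddle point under discussion is the exo one, which means that the isopropoxy group on the alkene points away from the dipole's middle atom. It is also s-trans, with the oxygen of the carbonyl group on C6 on the side of its bond to C6 away from the double bond C6-N4.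

How high does that saddle point stand above the two separated molecules? How far does the figure move with the kind of energy, with the level of theory and with the medium? And where does the step end?

The setting, unless another is named: electronic energy, ωB97M-V/def2-TZVP//B3LYP-D3(BJ)/def2-SVP, the gas phase, with a barrier measured from the separated molecules. The calculation assigns the step a barrier of 21.5 kcal/mol at ωB97M-V/def2-TZVP//B3LYP-D3(BJ)/def2-SVP in the gas phase, in electronic energy, above the separated molecules.

Zero-point energy is the vibrational energy that a molecule keeps even in its lowest vibrational state. Counting that term, the step has a barrier of 22.5 kcal/mol at ωB97M-V/def2-TZVP//B3LYP-D3(BJ)/def2-SVP in the gas phase, in electronic energy with zero-point energy, above the separated molecules. Enthalpy is the next kind, and it brings a barrier of 21.9 kcal/mol at ωB97M-V/def2-TZVP//B3LYP-D3(BJ)/def2-SVP in the gas phase, in enthalpy, above the separated molecules. At the geometry's own level, the barrier, counted from the separated molecules, moves by 0.4 kcal/mol when enthalpy takes the place of electronic energy at B3LYP-D3(BJ)/def2-SVP in the gas phase: the two values count as about the same. Free energy follows, and in its harmonic form the calculation arrives at a barrier of 35.9 kcal/mol at ωB97M-V/def2-TZVP//B3LYP-D3(BJ)/def2-SVP in the gas phase, in free energy (harmonic, 1 atm), above the separated molecules. At the geometry's own level, the barrier, counted from the separated molecules, rises by 14.4 kcal/mol when free energy (harmonic, 1 atm) takes the place of electronic energy at B3LYP-D3(BJ)/def2-SVP in the gas phase. With the low modes treated after Grimme, the step shows a barrier of 36.5 kcal/mol at ωB97M-V/def2-TZVP//B3LYP-D3(BJ)/def2-SVP in the gas phase, in free energy (low modes after Grimme, 1 atm), above the separated molecules. The standard state is the remaining choice, and the harmonic treatment then comes to a barrier of 34.0 kcal/mol at ωB97M-V/def2-TZVP//B3LYP-D3(BJ)/def2-SVP in the gas phase, in free energy (harmonic, 1 M), above the separated molecules. The treatment after Grimme on that standard state yields a barrier of 34.6 kcal/mol at ωB97M-V/def2-TZVP//B3LYP-D3(BJ)/def2-SVP in the gas phase, in free energy (low modes after Grimme, 1 M), above the separated molecules.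

Now the level of theory. Level after level on the same structures (the saddle point and the minima on both sides, from B3LYP-D3(BJ)/def2-SVP), the barrier in electronic energy above the separated molecules in the gas phase reads 15.9 kcal/mol at B3LYP-D3(BJ)/def2-SVP, 21.5 kcal/mol at B3LYP-D3(BJ)/def2-TZVP, 19.9 kcal/mol at M06-2X/6-311+G(d,p), 16.8 kcal/mol at M06-2X/6-31G(d) and 21.5 kcal/mol at ωB97M-V/def2-TZVP. Set against the geometry's own level, from B3LYP-D3(BJ)/def2-SVP to B3LYP-D3(BJ)/def2-TZVP//B3LYP-D3(BJ)/def2-SVP the barrier, counted from the separated molecules, rises by 5.6 kcal/mol; both barriers are in electronic energy in the gas phase. In the same comparison, from B3LYP-D3(BJ)/def2-SVP to M06-2X/6-311+G(d,p)//B3LYP-D3(BJ)/def2-SVP the barrier, counted from the separated molecules, rises by 4.0 kcal/mol; both barriers are in electronic energy in the gas phase. The remaining pair is this: from B3LYP-D3(BJ)/def2-SVP to M06-2X/6-31G(d)//B3LYP-D3(BJ)/def2-SVP the barrier, counted from the separated molecules, moves by 0.9 kcal/mol: the two values count as about the same; both barriers are in electronic energy in the gas phase.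

Then comes the medium, where the barrier, counted from the separated molecules, rises by 1.1 kcal/mol on the way from the gas phase into a conductor-like polarizable continuum model of toluene, at B3LYP-D3(BJ)/def2-SVP, in electronic energy. With the other model of that solvent, the barrier, counted from the separated molecules, rises by 1.8 kcal/mol on the way from the gas phase into the SMD (solvation model based on density) continuum model of toluene, at B3LYP-D3(BJ)/def2-SVP, in electronic energy. For the second solvent, the barrier, counted from the separated molecules, rises by 1.8 kcal/mol on the way from the gas phase into a conductor-like polarizable continuum model of acetonitrile, at B3LYP-D3(BJ)/def2-SVP, in electronic energy. With its other model, the barrier, counted from the separated molecules, rises by 2.0 kcal/mol on the way from the gas phase into the SMD (solvation model based on density) continuum model of acetonitrile, at B3LYP-D3(BJ)/def2-SVP, in electronic energy.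

The step has a -7.5 kcal/mol reaction energy at B3LYP-D3(BJ)/def2-SVP in the gas phase, in electronic energy, between the minima at the two ends of the path. The step shows a -15.6 kcal/mol reaction energy at ωB97M-V/def2-TZVP//B3LYP-D3(BJ)/def2-SVP in the gas phase, in electronic energy, between the minima at the two ends of the path.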